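`[H]/[N:2]=[C:5](\C(N)=O)[CH:9](N)[OH:4]`

Which bonds change in this step, and how high is its barrier?

Take the ring of four atoms in which the bonds change at the saddle point: C5, N2, C9 and O4. The reaction as drawn is `[H]/[N:2]=[C:5](\C(N)=O)[CH:9](N)[OH:4]>>NC(=O)[C:5]1([OH:4])[NH:2][CH:9]1N`. What changes in this step is this: a carbon-nitrogen bond forms, a carbon-oxygen bond forms, a carbon-oxygen bond breaks and a carbon-nitrogen double bond becomes a single bond; the class of this step holds steps that start from one molecule, taken from a public data set and computed anew, that share one pattern of such changes with it. In the steps of one class the same bonds change and the same ones share an atom; the members have at most 9 non-hydrogen atoms.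

The reactant is one open-chain molecule with no ring in it. C5 carries a double bond to N2, a single bond to C9 and a carboxamide group. N2 bears one hydrogen beyond that double bond. C9 is joined to C5 and also bears an amino group, one hydrogen and the hydroxyl oxygen O4, which carries its own hydrogen. In this step the new C9-N2 bond forms, and the new C5-O4 bond forms. The C9-O4 bond breaks, and the C5-N2 bond drops to a single bond. The product is a three-membered ring of C5, N2 and C9, in which C5 bears the hydroxyl group and the carboxamide group, N2 bears its hydrogen, and C9 bears the amino group and its hydrogen.

The two barriers are taken from the minimum at the reactant end of the path; one level serves throughout, B3LYP-D3(BJ)/def2-SVP in the gas phase, for geometries and harmonic frequencies too; in this class one molecule passes through the saddle point. To the electronic barrier is added the change in zero-point energy, the energy that a molecule's vibrations keep even at absolute zero. For this step the calculation gives 48.0 kcal/mol in electronic energy and 45.3 kcal/mol with zero-point energy: its correction is -2.7 kcal/mol. 64 of this class's steps give a median correction of -2.2 kcal/mol; their middle four fifths span -3.2 kcal/mol to -1.3 kcal/mol; the step told here lies inside that range. With only the electronic barrier of a further step in hand: take off 2.2 kcal/mol, keep 1.0 kcal/mol as margin; at least four of five counted steps lay inside. Here: 45.8 kcal/mol with the median correction, 45.3 kcal/mol by the calculation: 0.5 kcal/mol apart, inside the margin.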